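`CC(C)[C@@H:2]([CH2:5][CH:3]=[CH2:6])[CH:4]=[CH2:7]>>CC(C)/[CH:2]=[CH:4]/[CH2:7][CH2:6][CH:3]=[CH2:5]`

`CS[C@@H:2]([CH2:5][CH:3]=[CH2:6])[CH:4]=[CH2:7]>>CS/[CH:2]=[CH:4]/[CH2:7][CH2:6][CH:3]=[CH2:5]`

As drawn, from left to right, either reaction is a Cope rearrangement.

What stays the same in both reactions is the six-carbon chain C6, C3, C5, C2, C4, C7: each reactant is an open-chain diene with double bonds at C3-C6 and C4-C7, and C5-C2 is the single bond at the centre of the chain. In both, C6-C7 forms and C5-C2 breaks, C3-C5 and C2-C4 each rise to a double bond, and C6-C3 and C4-C7 each drop to a single bond. The one group that is changed stands on C2, an end of the breaking bond: the isopropyl member carries an isopropyl group there, attached through carbon, and the methylthio member a methylthio group, attached through sulfur. The bonds within the group are drawn alike on both sides of each arrow. Each product is an open-chain diene with a terminal double bond at C3-C5 and a trans double bond at C2-C4, and the group stands on C2 of that double bond.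

No structure is optimised anew for the other kind of energy: geometries and harmonic frequencies are those of B3LYP-D3(BJ)/def2-SVP; which barrier is the lower is said only for gaps over 1.0 kcal/mol; for either member a barrier is the height above the reactant at its lowest located minimum; the level and the medium stay the same throughout: B3LYP-D3(BJ)/def2-SVP, in the gas phase; 298.15 K and 1 atm, ideal gas, are the conditions of the free energies.

The barriers in electronic energy are 31.7 kcal/mol for the isopropyl member and 33.2 kcal/mol for the methylthio member; between the two lies a gap of 1.5 kcal/mol, the isopropyl member being the lower.

In free energy the calculation gives 32.0 kcal/mol for the isopropyl member and 33.5 kcal/mol for the methylthio member, a gap of 1.5 kcal/mol with the isopropyl member as the lower.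

The isopropyl member's barrier moves by +0.3 kcal/mol from electronic energy to free energy, the methylthio member's by +0.3 kcal/mol: taken as the methylthio member's barrier less the isopropyl member's, the gap is +1.5 kcal/mol before the change and after, the same to the tenth.

Taking the counted pairs of the class together, 249 pairs of 192 reactions, a barrier's move has a median size of 0.7 kcal/mol, a gap's move one of 0.4 kcal/mol, and eight of ten gaps move by no more than 0.7 kcal/mol; the order that is called in electronic energy, in 150 pairs, stands in free energy in 139, is turned round in none and is too close to call in 11; this pair is one of those counted.

With a further pair of the class in view, the gap in free energy is estimated as the gap in electronic energy, plus or minus 0.7 kcal/mol in eight cases of ten; the barriers themselves move somewhat further: 0.7 kcal/mol in the median against 0.4 kcal/mol, less than twice as far; none of these numbers says how accurate the harmonic treatment is.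

Here the gap moves by 0.0 kcal/mol, which is within the allowance of 0.7 kcal/mol; the order of the two holds, with the isopropyl member the lower in electronic energy as in free energy.

How often such an estimate holds was counted on some computed cases of the class; for further cases it may hold less often.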